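`COC[C:6]1([N+:5](=[O:4])[O-:2])CCCC[CH2:8]1`

C6 is a ring carbon with no hydrogen on it: it carries the nitro group through C6-N5, and it also carries a methoxymethyl group. Next door in the ring sits C8, a methylene carbon, and H8 is one of its two hydrogens. The nitro group has two oxygens, O2 and O4, and N5 holds a formal plus charge while O2 holds a formal minus charge. The step as drawn: `COC[C:6]1([N+:5](=[O:4])[O-:2])CCCC[CH2:8]1>>COC[C:6]1=[CH:8]CCCC1.[N:5](=[O:4])[OH:2]`. As drawn, from left to right, this step is a five-centre loss of nitrous acid from a nitroalkane.

Reading the two sides against each other: H8-C8 breaks, H8-O2 forms, C6-N5 breaks, and C8-C6 rises to a double bond. The ring stays whole and keeps the methoxymethyl group on C6. The nitrogen leaves with both oxygens and H8 as a separate small molecule.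

Open questions for later me: how high is the saddle point on this path, what separates the two ends, and how far do those numbers differ from level to level?

The saddle point and both minima were optimised once, at B3LYP-D3(BJ)/def2-SVP, and every other level here is a single point on those structures. For these notes, here the level is B3LYP-D3(BJ)/def2-SVP in the gas phase, energies are told in electronic energy and a barrier is measured from the minimum at the reactant end of the path, save where something else is named. The geometry's own level has a barrier of 44.2 kcal/mol in electronic energy above the minimum at the reactant end of the path at B3LYP-D3(BJ)/def2-SVP in the gas phase. Its partner number is a reaction energy of 17.7 kcal/mol in electronic energy between the minima at the two ends of the path at B3LYP-D3(BJ)/def2-SVP in the gas phase.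

Now take the dispersion term away, with the basis set unchanged. The calculation then has a barrier of 43.7 kcal/mol in electronic energy above the minimum at the reactant end of the path at B3LYP/def2-SVP//B3LYP-D3(BJ)/def2-SVP in the gas phase. The two ends of the path stand apart by a reaction energy of 15.5 kcal/mol in electronic energy between the minima at the two ends of the path at B3LYP/def2-SVP//B3LYP-D3(BJ)/def2-SVP in the gas phase. At B3LYP-D3(BJ)/def2-SVP, in electronic energy, the D3(BJ) dispersion term moves the barrier, counted from the minimum at the reactant end of the path, by 0.5 kcal/mol: the two values count as about the same.

Next, a change of name and of basis set at once. This single point has a barrier of 44.8 kcal/mol in electronic energy above the minimum at the reactant end of the path at PBE0-D3(BJ)/def2-TZVP//B3LYP-D3(BJ)/def2-SVP in the gas phase. Beside it goes a reaction energy of 17.6 kcal/mol in electronic energy between the minima at the two ends of the path at PBE0-D3(BJ)/def2-TZVP//B3LYP-D3(BJ)/def2-SVP in the gas phase. Going from B3LYP-D3(BJ)/def2-SVP to PBE0-D3(BJ)/def2-TZVP//B3LYP-D3(BJ)/def2-SVP, in electronic energy in the gas phase, moves the barrier, counted from the minimum at the reactant end of the path, by 0.6 kcal/mol: the two values count as about the same.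

One more level remains, again on the same structures. Here the saddle point comes out with a barrier of 48.7 kcal/mol in electronic energy above the minimum at the reactant end of the path at M06-2X/def2-TZVP//B3LYP-D3(BJ)/def2-SVP in the gas phase. The ends of the path come out with a reaction energy of 15.4 kcal/mol in electronic energy between the minima at the two ends of the path at M06-2X/def2-TZVP//B3LYP-D3(BJ)/def2-SVP in the gas phase. Going from B3LYP-D3(BJ)/def2-SVP to M06-2X/def2-TZVP//B3LYP-D3(BJ)/def2-SVP, in electronic energy in the gas phase, raises the barrier, counted from the minimum at the reactant end of the path, by 4.5 kcal/mol.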